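What barrier does the calculation give for the step `[CH:8]#[N+:3][CH2-:1].CN(C)[CH:4]=[CH2:5]>>CN(C)[C@@H:4]1[CH:8]=[N:3][CH2:1][CH2:5]1` in each of two treatments, and what does that say for a next step of its class? A dimethylamino group sits on C4 of `[CH2:5]=[CH:4]N(C)C`, and C5, the other alkene carbon, bears two hydrogens. In `[CH:8]#[N+:3][CH2-:1]`, C8 bears one hydrogen and C1 two; N3 stands between them with the formal positive charge, and C1 has the formal negative charge. The step drawn here, read from left to right, is a 1,3-dipolar cycloaddition of a nitrile ylide to an alkene. C8-C4 forms, C1-C5 forms, and C4-C5 drops to a single bond. The product `CN(C)[C@@H:4]1[CH:8]=[N:3][CH2:1][CH2:5]1` has a new five-membered ring. In it, C4 bears the dimethylamino group and one hydrogen, a double bond joins C8 to N3, and C1 and C5 are methylene groups. Both barriers are electronic energies in the gas phase, counted from the separated molecules, on geometries from B3LYP-D3(BJ)/def2-SVP. This step's barrier is 5.9 kcal/mol at B3LYP-D3(BJ)/def2-SVP and 7.4 kcal/mol at B3LYP-D3(BJ)/def2-TZVP: it moves by +1.5 kcal/mol. The class's own record, 105 steps computed alike: a median move of +1.8 kcal/mol, eight of ten from +1.4 kcal/mol to +2.2 kcal/mol: this step lies inside that span. The rule to carry over to a next step of this class computed alike: barrier at B3LYP-D3(BJ)/def2-SVP plus the class's median gives the barrier at B3LYP-D3(BJ)/def2-TZVP, within 0.4 kcal/mol for eight of ten or more of the steps counted. Two distances for this step: 1.5 kcal/mol between its barriers at B3LYP-D3(BJ)/def2-SVP and at B3LYP-D3(BJ)/def2-TZVP as they stand, 0.3 kcal/mol once the median is added (7.7 kcal/mol): the latter is within the allowance. This step is one of the 105 steps counted.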